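In `C=CC[N+:6](=[CH2:9])[O-:1]` the carbon C9 is a methylene end, doubly bonded to N6. N6 carries a positive formal charge, an allyl group and the oxygen O1, which carries the negative charge. In `[CH2:3]=[CH:5]COC` the alkene carbon C3 is also a methylene end, while its neighbour C5 bears a methoxymethyl group.

Which bonds have to change to reach `C=CC[N:6]1[CH2:9][C@@H:5](COC)[CH2:3][O:1]1`? C9-C5 forms and O1-C3 forms, two new bonds in the same step. C9-N6 drops to a single bond, and C5-C3 drops to a single bond as well. The product is a ring of five members in which O1 sits between N6 and C3, and C5 keeps its methoxymethyl group as a stereocentre.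

What does the saddle point look like? The reacting atoms form a ring of five atoms there, and the approach is endo.

How high is the barrier at the geometry's own level, and what does the step give back? As a convention, energies are given in electronic energy at B3LYP-D3(BJ)/def2-SVP in the gas phase, unless something else is named, and a barrier is counted from the separated molecules. The optimised saddle point corresponds to a 5.3 kcal/mol barrier in electronic energy above the separated molecules at B3LYP-D3(BJ)/def2-SVP in the gas phase. Across the step the calculation finds a reaction energy of -32.4 kcal/mol in electronic energy between the separate, relaxed molecules of the two sides at B3LYP-D3(BJ)/def2-SVP in the gas phase.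

What do single points at the other levels say for the same structures? The nearest by name comes with a 14.2 kcal/mol barrier in electronic energy above the separated molecules at B3LYP/6-31G(d)//B3LYP-D3(BJ)/def2-SVP in the gas phase. Stated as a shift, going from B3LYP-D3(BJ)/def2-SVP to B3LYP/6-31G(d)//B3LYP-D3(BJ)/def2-SVP, in electronic energy in the gas phase, raises the barrier, counted from the separated molecules, by 8.9 kcal/mol.

And with another hybrid in the geometry's own basis set? Here the result is a 4.2 kcal/mol barrier in electronic energy above the separated molecules at PBE0-D3(BJ)/def2-SVP//B3LYP-D3(BJ)/def2-SVP in the gas phase. Against the starting level, going from B3LYP-D3(BJ)/def2-SVP to PBE0-D3(BJ)/def2-SVP//B3LYP-D3(BJ)/def2-SVP, in electronic energy in the gas phase, lowers the barrier, counted from the separated molecules, by 1.1 kcal/mol.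

What of the two range-separated single points that share a name? One yields a 10.8 kcal/mol barrier in electronic energy above the separated molecules at ωB97X-D/6-311+G(d,p)//B3LYP-D3(BJ)/def2-SVP in the gas phase, and going from B3LYP-D3(BJ)/def2-SVP to ωB97X-D/6-311+G(d,p)//B3LYP-D3(BJ)/def2-SVP, in electronic energy in the gas phase, raises the barrier, counted from the separated molecules, by 5.5 kcal/mol. Its partner has a 12.9 kcal/mol barrier in electronic energy above the separated molecules at ωB97X-D/def2-TZVP//B3LYP-D3(BJ)/def2-SVP in the gas phase, and going from B3LYP-D3(BJ)/def2-SVP to ωB97X-D/def2-TZVP//B3LYP-D3(BJ)/def2-SVP, in electronic energy in the gas phase, raises the barrier, counted from the separated molecules, by 7.6 kcal/mol.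

What remains is one further level. It assigns the step an 11.4 kcal/mol barrier in electronic energy above the separated molecules at ωB97M-V/def2-TZVP//B3LYP-D3(BJ)/def2-SVP in the gas phase. Its reaction energy appears as a reaction energy of -36.1 kcal/mol in electronic energy between the separate, relaxed molecules of the two sides at ωB97M-V/def2-TZVP//B3LYP-D3(BJ)/def2-SVP in the gas phase. For the barrier, going from B3LYP-D3(BJ)/def2-SVP to ωB97M-V/def2-TZVP//B3LYP-D3(BJ)/def2-SVP, in electronic energy in the gas phase, raises the barrier, counted from the separated molecules, by 6.1 kcal/mol.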